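What sits on the reacting atoms? In `N[O:9][C:7](N)=O` the carbonyl carbon C7 carries an amino group and the carbonyl oxygen, and it is bonded to O9, which in turn carries an amino group of its own. In `C[CH:5]=[CH2:2]` the double bond joins C5, which bears a methyl group, to the terminal methylene carbon C2.

Which bonds change? The product is `C[CH:5]([C:7](N)=O)[CH2:2][O:9]N`. C5-C7 forms and C2-O9 forms, while C7-O9 breaks. C5-C2 drops to a single bond. The four reacting atoms make up a ring of four at the saddle point.

What would one expect from the drawings alone? The forecaster reasoned that a four-membered arrangement adding a single bond to a plain alkene should have poor orbital overlap, so the barrier should be very high. It reasoned that propene should be a weak nucleophile and that the carbamoyl carbon should be a poor electrophile. The forecaster thought that placing the carbamoyl carbon on the substituted alkene carbon should add to the cost. The forecaster argued that C7-O9 would have to stretch a good deal before either fragment could bind to the alkene. It therefore expected C7-O9 to be largely broken at the saddle point. It expected C2-O9 to be long there, and it concluded that the breaking of C7-O9 would be further along than the making of C2-O9.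

The saddle point and the energies are the RGD1 data set's: electronic energies at B3LYP-D3/TZVP in the gas phase, each side as the set optimised it, each molecule on its own. The set assigned the saddle point to this reaction with a trained classifier and reports no path followed from it at a DFT level. Bond orders (Wiberg, IAO basis) and IAO charges are ours, at B3LYP-D3(BJ)/def2-SVP on the set's geometries.

How long are the three bonds? The optimised saddle point has C5-C7 at 2.01 Å and C2-O9 at 1.97 Å and C7-O9 at 1.70 Å at the transition state. For the breaking bond, the forecast of 2.00 Å for C7-O9 is 0.30 Å longer than the calculated value. The forecast of 2.05 Å for C2-O9 is 0.08 Å longer than the calculated value and counts as a hit.

How far has each bond come? In shares of the change in bond order, C5-C7 has made 44% of its change in bond order, C2-O9 has made 38% of its change in bond order, and C7-O9 has made 44% of its change in bond order. On the two bonds to O9, the blind forecast that C7-O9 would be further along than C2-O9 at the transition state has the numbers leaning in its favour: they put C7-O9 ahead, though not by enough on every measure for a firm call.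

Which side does the saddle point look like? The three forming and breaking bonds have made 42% of their change in bond order on average at the transition state, and the transition state is central.

How high is the barrier? The calculation finds a barrier above the separate reactants that comes to 54.9 kcal/mol. Regarding that height, the blind forecast of 83.0 kcal/mol for the barrier lies 28.1 kcal/mol over the calculated value.

How do the two sides compare? The step comes with a reaction energy of -9.5 kcal/mol. The way back has a 64.5 kcal/mol reverse barrier above the product.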